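In the reactant `CN(C)[C:6](=[CH2:9])[O:7][CH2:8]/[CH:2]=[CH:5]/CC#N` the carbon C6 carries three things: the dimethylamino group, the terminal methylene C9 and the oxygen O7. O7 is joined through the methylene C8 to the alkene C2-C5, and C5 bears a cyanomethyl group. To reach `CN(C)[C:6]([CH2:9][C@H:5](CC#N)[CH:2]=[CH2:8])=[O:7]`, C9-C5 forms and O7-C8 breaks. In the same step C6-O7 rises to a double bond, C8-C2 rises to a double bond, C9-C6 drops to a single bond and C2-C5 drops to a single bond. The reacting atoms form a ring of six atoms at the transition state, and its shape is a boat.

From the structures alone, the forecaster reasoned that the amino group on C6 would speed the shift by supporting the developing carbonyl. It thought that the cyanomethyl group should add slightly to the barrier. The forecaster expected the boat shape to cost something over a chair, and it guessed its barrier by adding that penalty to a chair value. For the reaction energy, the forecaster reasoned that the gain of an amide carbonyl and a new carbon-carbon single bond should make the step strongly favourable. It expected a partial offset from exchanging an internal alkene for a terminal one.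

A convention comes before any energy: unless something else is named, an energy here is an electronic energy at ωB97M-V/def2-TZVP on geometries from B3LYP-D3(BJ)/def2-SVP in the gas phase, and a barrier is counted from the reactant at its lowest located minimum. For the height of the saddle point, the blind forecast of 27.0 kcal/mol for the barrier in electronic energy above the reactant at its lowest located minimum at ωB97M-V/def2-TZVP//B3LYP-D3(BJ)/def2-SVP in the gas phase came out 0.8 kcal/mol too high, which counts as a hit. The blind forecast of -23.0 kcal/mol for the reaction energy in electronic energy between the separate, relaxed molecules of the two sides at ωB97M-V/def2-TZVP//B3LYP-D3(BJ)/def2-SVP in the gas phase came out 12.4 kcal/mol too high.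

The same saddle point can be quoted from another starting point, and the optimised path then yields a 24.9 kcal/mol barrier in electronic energy above the minimum at the reactant end of the path at ωB97M-V/def2-TZVP//B3LYP-D3(BJ)/def2-SVP in the gas phase. The remaining variable is the level of theory: with the saddle point and the minima on both sides kept as optimised at B3LYP-D3(BJ)/def2-SVP, the barrier in electronic energy above the reactant at its lowest located minimum in the gas phase comes to 19.3 kcal/mol at B3LYP-D3(BJ)/def2-SVP, 24.7 kcal/mol at B3LYP/6-31G(d), 25.4 kcal/mol at ωB97X-D/def2-SVP and 26.2 kcal/mol at ωB97M-V/def2-TZVP. Against the geometry's own level, going from B3LYP-D3(BJ)/def2-SVP to B3LYP/6-31G(d)//B3LYP-D3(BJ)/def2-SVP, in electronic energy in the gas phase, raises the barrier, counted from the reactant at its lowest located minimum, by 5.4 kcal/mol. Likewise, going from B3LYP-D3(BJ)/def2-SVP to ωB97X-D/def2-SVP//B3LYP-D3(BJ)/def2-SVP, in electronic energy in the gas phase, raises the barrier, counted from the reactant at its lowest located minimum, by 6.1 kcal/mol.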